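`C/C(OC(C)C)=[C:5]1/[CH2:8][C:3](=O)[O:9]1`

The bonds to reckon with are C8-C3 and O9-C5, both marked on the labelled step `C/C(OC(C)C)=[C:5]1/[CH2:8][C:3](=O)[O:9]1>>CC(OC(C)C)=[C:5]=[CH2:8].O=[C:3]=[O:9]`. As drawn, from left to right, this step is a loss of carbon dioxide from a 4-alkylidene beta-lactone to an allene. These two bonds break, and no pair of atoms unbonded in the reactant becomes bonded. The reactant `C/C(OC(C)C)=[C:5]1/[CH2:8][C:3](=O)[O:9]1` holds a four-membered ring of C5, C8, C3 and O9. C3 is the carbonyl carbon of the lactone: it carries the exocyclic oxygen and is bonded to the ring oxygen O9. C8 is a methylene carbon lying between C3 and C5. C5 is bonded to O9 and C8, and it carries an exocyclic double bond to a carbon bearing a methyl group and an isopropoxy group. Loss of C8-C3 and O9-C5 divides the ring between two molecules. C8-C5 rises to a double bond, which gives the allene `[CH2:8]=[C:5]=C(C)OC(C)C`, where C5 is double-bonded to both of its neighbours and C8 is the methylene end. C3-O9 rises to a double bond, which gives carbon dioxide `O=[C:3]=[O:9]`, where C3 holds the two oxygens. The geometries are those optimised in the gas phase, and a solvent model enters by single-point energies on them; every barrier here is an electronic energy at B3LYP-D3(BJ)/def2-SVP; as its zero a barrier has the reactant at its lowest located minimum. This step's barrier stands at 46.2 kcal/mol in the gas phase and at 45.7 kcal/mol in a conductor-like polarizable continuum model of toluene; the shift with the change of medium is -0.5 kcal/mol. In the class as counted, 60 steps, a median shift of -1.1 kcal/mol is found, and a span of -1.9 kcal/mol to -0.2 kcal/mol for eight of ten; this step is one of the counted; it lies within that span. Where a further step of this class comes in, to get the barrier in the conductor-like model of toluene, take 1.1 kcal/mol off the one in the gas phase; the margin on that is 0.9 kcal/mol (so far does the span reach from its median); the margin is on the shift alone, not on how true the continuum model is; at 0.9 kcal/mol the margin is over half of the median's 1.1 kcal/mol: the rule says which way the barrier shifts rather than how far. Carried out on this step, the rule gives 46.2 kcal/mol less 1.1 kcal/mol, that is 45.1 kcal/mol; the calculation in the conductor-like model of toluene gives 45.7 kcal/mol; the gap, 0.6 kcal/mol, lies inside the margin; the barrier in the gas phase, left as it is, lies 0.5 kcal/mol from the value computed in the conductor-like model of toluene: nearer than the rule's estimate.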